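Student: how high is the barrier when these two molecules close a ring, and what does the saddle point look like?

Tutor: Let us begin where a forecaster began who saw only the drawn structures. The forecaster thought at once of a cycloaddition between a chlorinated diene and a quinone. The forecaster reasoned that the two carbonyl groups flanking the reacting double bond should make the quinone a strong reaction partner, so the barrier should stay moderate. It reasoned that the chlorine on the diene would help only weakly, and it expected this to push the barrier up somewhat. For the geometry, the forecaster expected the bond at the unsubstituted end of the diene to be the shorter of the two new bonds at the saddle point. It reasoned that the chlorine-bearing carbon should be harder to reach and should carry a reduced orbital coefficient, so the bond there would be the longer one. The forecaster thought the reaction should release a good deal of energy, and it guessed an early transition state.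

Now the names we need: partner A is `[CH2:6]=[CH:5]/[CH:1]=[CH:2]\Cl`, which bears C1, C2, C5 and C6, and partner B is `O=C1[CH:4]=[CH:3]C(=O)C(Cl)=C1`, which bears C3 and C4. Reading the drawn structures, C6-C3 forms and C2-C4 forms, so a new six-membered ring is fused onto the quinone ring. Within the diene, C6-C5 drops to a single bond and C1-C2 drops to a single bond, while C5-C1 rises to a double bond. In the quinone, C3-C4 drops to a single bond. The chlorine of the diene stands on C2. The reacting atoms form a ring of six atoms at the transition state, and the approach studied is the endo one.

Take the geometry of the saddle point next, one new bond at a time. The optimised structure has C6-C3 at 2.26 Å at the transition state. For this bond, the forecast of 2.15 Å for C6-C3 came out 0.11 Å too short, which counts as a hit. At the chlorinated end of the diene the calculation finds C2-C4 at 2.21 Å. The forecast of 2.35 Å for C2-C4 came out 0.14 Å too long, which counts as a hit.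

A length says where the atoms are; how much bonding there is needs another quantity. A word on terms: by bond order is meant the Wiberg bond order in the IAO basis, by charge the IAO charge, at B3LYP-D3(BJ)/def2-SVP. On that scale, the bond order of C6-C3 at the transition state, 0.34, and that of C2-C4, 0.36, are about the same. Counted as progress, the two forming bonds have made 35% of their change in bond order on average at the transition state. As to the position of the saddle point along the path, the blind forecast that the transition state would be early holds: this is an early transition state.

That leaves your question about the height. Here is the convention for energies: the level is ωB97M-V/def2-TZVP//B3LYP-D3(BJ)/def2-SVP in the gas phase and the energies are given in electronic energy, unless something else is named; a barrier is counted from the separated molecules. The whole reaction comes with a reaction energy of -45.2 kcal/mol in electronic energy between the separate, relaxed molecules of the two sides at ωB97M-V/def2-TZVP//B3LYP-D3(BJ)/def2-SVP in the gas phase. On the geometry's own level the climb is a barrier in electronic energy above the separated molecules at B3LYP-D3(BJ)/def2-SVP in the gas phase that comes to 11.0 kcal/mol. The single-point energies on that geometry yield a barrier in electronic energy above the separated molecules at ωB97M-V/def2-TZVP//B3LYP-D3(BJ)/def2-SVP in the gas phase that comes to 18.4 kcal/mol. On the height, then, the blind forecast of 14.0 kcal/mol for the barrier in electronic energy above the separated molecules at ωB97M-V/def2-TZVP//B3LYP-D3(BJ)/def2-SVP in the gas phase came out 4.4 kcal/mol too low.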